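`CCC[C-:7]([C:5](C)=[CH2:9])[N+:8](C)=[CH2:4]>>CCC[C:7]1=[C:5](C)[CH2:9][CH2:4][N:8]1C`

`COC(=O)C[C-:7]([C:5](C)=[CH2:9])[N+:8](C)=[CH2:4]>>COC(=O)C[C:7]1=[C:5](C)[CH2:9][CH2:4][N:8]1C`

As drawn, from left to right, either reaction is a 1,5-electrocyclisation of a C-vinyl azomethine ylide.

The single change between the two structures is the group on C7: a propyl chain in the propyl member, a methylene carrying a methyl ester in the (methoxycarbonyl)methyl member. Everything else is the same, atom for atom. Each reactant is an open-chain ylide with a formal negative charge on C7 and a formal positive charge on N8. C7 is bonded to N8 and to C5. N8 carries a methyl group and a double bond to the methylene C4. C5 carries a methyl group and a double bond to the methylene C9. The five atoms C4, N8, C7, C5 and C9 make a chain with C4 and C9 as its ends. In both reactions C4-C9 forms and closes the ring, and no bond breaks outright. N8-C4 drops to a single bond, C5-C9 drops to a single bond, and C7-C5 rises to a double bond. The varied group sits on C7, the middle atom of the chain, two bonds from each end of the new bond; C7 itself gains no bond and loses none. Each product is a neutral five-membered ring of N8, C7, C5, C9 and C4, with methyl groups on N8 and C5.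

No lower barrier is named where the two lie within 1.0 kcal/mol; the level B3LYP-D3(BJ)/def2-SVP and the gas phase apply to every barrier here; both kinds of energy are computed on one set of geometries, optimised at B3LYP-D3(BJ)/def2-SVP, with the harmonic frequencies from there; both members' barriers are counted from the reactant at its lowest located minimum; the free energies are for 298.15 K, each molecule taken as an ideal gas at 1 atm. In electronic energy the barrier is 8.8 kcal/mol for the propyl member and 8.5 kcal/mol for the (methoxycarbonyl)methyl member: the two lie 0.3 kcal/mol apart, too close to call. For the propyl member the barrier in free energy is 8.6 kcal/mol, for the (methoxycarbonyl)methyl member it is 7.5 kcal/mol; the (methoxycarbonyl)methyl member's is the lower by 1.1 kcal/mol. The change from electronic energy to free energy moves the propyl member's barrier by -0.2 kcal/mol and the (methoxycarbonyl)methyl member's by -1.0 kcal/mol; the gap between the two, counted as the (methoxycarbonyl)methyl member's barrier less the propyl member's, changes from -0.3 kcal/mol to -1.1 kcal/mol, by 0.8 kcal/mol. Among 154 counted pairs that 112 reactions of the class form, the median size of a barrier's move is 0.3 kcal/mol, that of a gap's move 0.3 kcal/mol; 0.5 kcal/mol or less is the move of eight gaps in ten; where the gap is called in electronic energy, in 79 pairs, the order holds in free energy in 75, turns in none and is too close to call in 4; this pair is among those counted. Where a further pair of the class comes in, carry the gap over from electronic energy to free energy unchanged and allow 0.5 kcal/mol, which covers eight cases of ten; a barrier's own median move, 0.3 kcal/mol, does not exceed a gap's 0.3 kcal/mol; the 0.5 kcal/mol comes from the spread of the gaps' moves and says nothing of the error of the harmonic treatment. Worked on this pair: a move of 0.8 kcal/mol, beyond the allowance of 0.5 kcal/mol; and an order that cannot be called in electronic energy is called in free energy: the lower barrier is the (methoxycarbonyl)methyl member's.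

How often such an estimate holds was counted on some computed cases of the class; for further cases it may hold less often.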